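As drawn, the step is `C[N+:7]([B-:1](F)(F)[CH2:9][CH:6]=[CH2:8])=[C:3](C)C>>C[N:7]([B:1](F)F)[C:3](C)(C)[CH2:8][CH:6]=[CH2:9]`. As drawn, from left to right, this step is a transfer of the allyl group from boron to the imine carbon within the adduct of an allylborane with an imine, over a ring of six, giving an aminoborane. In the reactant, B1 carries two fluorine atoms and the methylene carbon C9 of the allyl group, and its fourth bond runs to N7, with a formal negative charge on boron and a formal positive charge on nitrogen. N7 bears a methyl group and is doubly bonded to C3, and C3 carries two methyl groups. Along the allyl chain, C9 is singly bonded to the methine carbon C6, and C6 is doubly bonded to the terminal methylene carbon C8. The new bond C8-C3 forms at that terminal carbon, and C9-B1 breaks. N7-C3 drops to a single bond, C8-C6 drops to a single bond, and C6-C9 rises to a double bond. In the product, the formal charges are gone from B1 and N7, B1 has three bonds, to its two fluorine atoms and N7, and C3 carries N7, two methyl groups and C8, with a terminal methylene group at C9. One level serves throughout, B3LYP-D3(BJ)/def2-SVP, and the energies are electronic; no structure was relaxed in a solvent model: each such model acts on the gas-phase geometries as they are; every barrier is taken from the reactant at its lowest located minimum. The path computed for this step runs through the boat saddle point, though the chair is lower in energy. In the gas phase this step's barrier is 18.4 kcal/mol; in a conductor-like polarizable continuum model of acetonitrile it is 22.2 kcal/mol; the shift with the change of medium is +3.8 kcal/mol. Across the 81 steps counted in this class, eight of ten shifts lie from +0.9 kcal/mol to +3.2 kcal/mol, around a median of +2.1 kcal/mol; this step, itself counted, lies above that span. When a further step of the class is taken up, the barrier in the gas phase plus 2.1 kcal/mol serves as the estimate of the one in the conductor-like model of acetonitrile, in most cases within 1.2 kcal/mol, the farthest that the span runs from its median; the margin tells how well the one medium's barrier can stand in for the other's, nothing on the continuum model's accuracy; at 1.2 kcal/mol the margin is over half of the median's 2.1 kcal/mol: the rule says which way the barrier shifts rather than how far. Carried out on this step, the rule gives 18.4 kcal/mol plus 2.1 kcal/mol, that is 20.5 kcal/mol, and the calculation in the conductor-like model of acetonitrile has 22.2 kcal/mol, a distance of 1.7 kcal/mol, outside the margin; had nothing been added, 3.8 kcal/mol would lie between the two.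

How often such an estimate holds was counted on some computed cases of the class; for further cases it may hold less often.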